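Four bicyclic molecules with different groups on one carbon all split into furan and an alkyne: how high is the climb for each, and what changes along with it?

Let us start with what you can see in the drawings, before any energy. Take one member, `COC(=O)c1ccc(C2=C[C@H]3C=C[C@@H]2O3)cc1`, and its labelled reaction, `COC(=O)c1ccc([C:2]2=[CH:5][C@@H:9]3O[C@H:3]2[CH:1]=[CH:4]3)cc1>>COC(=O)c1ccc([C:2]#[CH:5])cc1.o1[cH:9][cH:4][cH:1][cH:3]1`. The skeleton is a six-membered carbon ring, C2, C5, C9, C4, C1 and C3, with one oxygen bridging C9 and C3. Two double bonds sit in that ring, C2-C5 and C4-C1. Two bonds break in every member, C9-C5 and C3-C2. The oxygen stays with C9 and C3 and ends up in the ring of furan, `c1ccoc1`. C2 and C5 leave as the alkyne, here `[CH:5]#[C:2]c1ccc(C(=O)OC)cc1`, and C2-C5 is drawn as a triple bond there.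

Now look at what stands on those four reacting carbons. C3 and C9 each carry the bridging oxygen and one hydrogen. C5 carries one hydrogen. C2 carries the group that varies, directly on a carbon whose bond to C3 breaks.

The skeleton stays and that group changes. In `O=[N+]([O-])[C:2]1=[CH:5][C@@H:9]2[CH:4]=[CH:1][C@H:3]1O2` C2 bears the nitro group, bonded through a nitrogen with a formal positive charge. In `FC(F)(F)[C:2]1=[CH:5][C@@H:9]2[CH:4]=[CH:1][C@H:3]1O2` C2 bears the trifluoromethyl group, bonded through a carbon that carries three fluorines. In `F[C:2]1=[CH:5][C@@H:9]2[CH:4]=[CH:1][C@H:3]1O2` a fluorine sits directly on C2. The 4-(methoxycarbonyl)phenyl group is bonded through a ring carbon, and its ester stands on the opposite corner of that benzene ring. By the atom bonded to C2, then, the members fall into three kinds: two attach through carbon, one through nitrogen and one through fluorine.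

Here is what a forecaster expected from these drawings alone. The forecaster reasoned that negative charge would gather on C2 while positive charge would gather on C3 beside the oxygen. It thought that a group on C2 able to hold that charge would bring the barrier down. The nitro group was expected to do that best and to give the lowest barrier. The trifluoromethyl group was expected to come next, holding the charge by induction alone. The forecaster judged that the 4-(methoxycarbonyl)phenyl group would come third, its pull being weak and passing through a ring. The forecaster expected that the fluoro member would have the highest barrier. It reasoned that the lone pairs of fluorine would repel the negative charge and that fluorine would resist moving onto a linear carbon.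

To put numbers on all this, what follows is electronic energy at ωB97M-V/def2-TZVP on geometries from B3LYP-D3(BJ)/def2-SVP in the gas phase wherever nothing else is named, with each barrier counted from the reactant at its lowest located minimum.

Now the order of the four members. The blind forecast that the barriers would rise in the order the nitro member, the trifluoromethyl member, the 4-(methoxycarbonyl)phenyl member and the fluoro member does not hold: in rising order of the barrier in electronic energy above the reactant at its lowest located minimum at ωB97M-V/def2-TZVP//B3LYP-D3(BJ)/def2-SVP in the gas phase: the trifluoromethyl member, 41.0 kcal/mol, and the 4-(methoxycarbonyl)phenyl member, 41.9 kcal/mol, about the same; the nitro member, 46.9 kcal/mol; the fluoro member, 50.0 kcal/mol. The spread of that climb comes to a range of 9.0 kcal/mol between the lowest and the highest value of the barrier in electronic energy above the reactant at its lowest located minimum at ωB97M-V/def2-TZVP//B3LYP-D3(BJ)/def2-SVP in the gas phase in the series. A second yardstick for the same climb gives a range of 8.9 kcal/mol between the lowest and the highest value of the barrier in electronic energy above the reactant at its lowest located minimum at B3LYP-D3(BJ)/def2-SVP in the gas phase in the series.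

What else changes from member to member? Take the energy of the whole split, from the bicyclic reactant to the alkyne and furan as separate molecules. In rising order of the reaction energy in electronic energy between the separate, relaxed molecules of the two sides at ωB97M-V/def2-TZVP//B3LYP-D3(BJ)/def2-SVP in the gas phase: the 4-(methoxycarbonyl)phenyl member, 14.4 kcal/mol; the trifluoromethyl member, 21.4 kcal/mol; the fluoro member, 26.9 kcal/mol; the nitro member, 31.7 kcal/mol.

Does the reaction energy go along with the barrier here?

Among the four members, in four of the five pairs that differ in both, the lower barrier in electronic energy above the reactant at its lowest located minimum at ωB97M-V/def2-TZVP//B3LYP-D3(BJ)/def2-SVP in the gas phase goes with the lower reaction energy between the separate, relaxed molecules of the two sides, in the other one with the higher.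

Now the geometry of the transition state. In rising order of the length of C3-C2 at the transition state: the fluoro member, 2.00 Å; the trifluoromethyl member, 2.14 Å; the nitro member, 2.22 Å; the 4-(methoxycarbonyl)phenyl member, 2.44 Å.

And the C3-C2 distance at the transition state, does it go along with the barrier?

Among the four members, in four of the five pairs that differ in both, the lower barrier in electronic energy above the reactant at its lowest located minimum at ωB97M-V/def2-TZVP//B3LYP-D3(BJ)/def2-SVP in the gas phase goes with the longer C3-C2 distance at the transition state, in the other one with the shorter.

Next we ask how far each breaking bond has come, and for that we need one convention. Bond orders are Wiberg bond orders in the IAO basis and charges are IAO charges, at B3LYP-D3(BJ)/def2-SVP. Take C3-C2 and then C9-C5, each by the share of its own change. In rising order of the share of its change in bond order that C3-C2 has made at the transition state: the fluoro member, 55%; the trifluoromethyl member, 61%; the nitro member, 68%, and the 4-(methoxycarbonyl)phenyl member, 73%, about the same. For the other breaking bond, in rising order of the share of its change in bond order that C9-C5 has made at the transition state: the 4-(methoxycarbonyl)phenyl member, 45%; the nitro member, 59%, and the trifluoromethyl member, 60%, about the same; the fluoro member, 70%.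

Now a look at single members. C9-C5 is further along than C3-C2 at the transition state of the fluoro member, and C3-C2 and C9-C5 are about equally far along at the transition state of the trifluoromethyl member. At the transition state of the 4-(methoxycarbonyl)phenyl member, C9-C5 is less advanced than C3-C2, and the transition state of the 4-(methoxycarbonyl)phenyl member is central. Along the path, the transition state of the fluoro member is late, the transition state of the nitro member is late, and the transition state of the trifluoromethyl member is late.

Last come the charges on the two carbons that leave as the alkyne. In rising order of the charge on C5 at the transition state: the fluoro member, -0.33 e; the 4-(methoxycarbonyl)phenyl member, -0.20 e, and the nitro member, -0.19 e, and the trifluoromethyl member, -0.19 e, about the same. On the carbon that bears the group, in rising order of the charge on C2 at the transition state: the trifluoromethyl member, -0.13 e; the 4-(methoxycarbonyl)phenyl member, -0.05 e, and the nitro member, -0.04 e, about the same; the fluoro member, 0.21 e.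

Does the charge on C2 go along with the barrier here?

Among the four members, in every pair that differs in both, the lower barrier in electronic energy above the reactant at its lowest located minimum at ωB97M-V/def2-TZVP//B3LYP-D3(BJ)/def2-SVP in the gas phase goes with the more negative charge on C2 at the transition state; in one further pair the barrier differs though that charge does not.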